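In `O=[CH:6][CH:4](O)[C:8](O)=[O:3]>>O=[CH:6][O:3]/[C:8](O)=[CH:4]\O`, which bonds have to be made and broken, and what barrier does the calculation give for the step?

C6-O3 has to be made and C4-C6 has to be broken. Two further bonds change in order: C4-C8 rises to a double bond and C8-O3 drops to a single bond. What is called its class here: steps of two public data sets, computed anew, whose bonds form, break and change in order between the same elements and in the same pattern as this one's.

Let us go through the reactant, `O=[CH:6][CH:4](O)[C:8](=[O:3])O`, slowly, atom by atom. It is a chain of three carbons: C6, C4 and C8. C6, at one end, is an aldehyde carbon. It bears a doubly bonded oxygen and one hydrogen, and its single link to the chain runs to C4. C4, in the middle, bears a hydroxyl group and one hydrogen and is joined by single bonds to C6 and to C8. It carries four different groups, and the drawing gives no configuration for it. C8, at the other end, is the carbon of a carboxylic acid group, so it bears a hydroxyl group and the doubly bonded oxygen O3.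

Now look at where the reacting atoms stand. C6 is bonded to C4, O3 is bonded to C8, and C4 and C8 are neighbours, so C6 and O3 are linked through those two carbons. At the saddle point, C6, C4, C8 and O3 form a ring of four atoms. No hydrogen changes its place, both hydroxyl groups stay on their carbons, and both structures are neutral as drawn.

What is new in the product, `O=[CH:6][O:3]/[C:8](O)=[CH:4]\O`, is the double bond between C4 and C8 and the link from O3 to C6: C6 is now a formyl carbon on O3, which bridges C6 and C8 as the oxygen of a formate ester, while C8 and C4 each bear a hydroxyl group on the new double bond.

Gas phase, electronic energies, barriers from the minimum at the reactant end of the path; the geometries come from B3LYP-D3(BJ)/def2-SVP. Between B3LYP/def2-SVP and B3LYP-D3(BJ)/def2-SVP this step's barrier moves by -0.1 kcal/mol: from 53.7 kcal/mol to 53.6 kcal/mol. Its class, 241 steps computed alike, has a median of +0.3 kcal/mol for that change, with eight of ten from -0.4 kcal/mol to +0.7 kcal/mol: this step lies inside that span. A small median move, +0.3 kcal/mol: what counts on a next step of this class computed alike is the allowance, 0.7 kcal/mol around the barrier at B3LYP/def2-SVP with the median added: it held in eight of ten or more of these steps. This step's own sum, 54.0 kcal/mol, misses its barrier at B3LYP-D3(BJ)/def2-SVP by 0.4 kcal/mol: within the allowance; with nothing added the two barriers lie 0.1 kcal/mol apart; this step is itself among the 241 steps counted.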